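`C[S:8]C.C1CC1[CH2:7][F:5]`

S8 sits between two methyl groups. C7 is a methylene carbon with F5 on one side and a cyclopropyl ring on the other. That ring has three carbons. The reaction as drawn: `C[S:8]C.C1CC1[CH2:7][F:5]>>C[S+:8](C)[CH2:7]C1CC1.[F-:5]`. S8-C7 forms and C7-F5 breaks. On the right S8 has three carbon neighbours and a formal positive charge, and F5 stands alone as the fluoride anion. As drawn, from left to right, this step is a bimolecular alkylation of a sulfide by an alkyl halide to a sulfonium salt.

The forecaster reasoned that fluorine would be a very poor leaving group. The forecaster argued that the carbon-fluorine bond would be short and strong, and, mistakenly, that a small hard fluoride would get little help from a continuum (a polar continuum in fact stabilises a small anion strongly, though it supplies no hydrogen bonds). The forecaster thought the cyclopropyl ring should partly offset this by spreading positive charge building on C7. The forecaster judged the barrier by balancing the poor leaving group against a soft sulfur nucleophile and that ring. The forecaster reasoned that the change from two neutral partners to a cation and an anion would leave the products high in energy, and that the transition state would therefore be late. Fluoride was expected to leave reluctantly, so sulfur would have to approach closely before the C7-F5 bond stretched. The forecaster concluded that S8-C7 should change before C7-F5. The path should run in one stage through a single transition state.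

Now to the calculation. For everything below, barriers are counted from the complex of the two partners; unless something else is named they are given in electronic energy, in a conductor-like polarizable continuum model of acetonitrile, at B3LYP-D3(BJ)/ma-def2-SVP (with p functions on hydrogen); the geometries were optimised in that medium too. By bond order is meant the Wiberg bond order in the IAO basis.

Watching S8, C7 and F5 along the path: 27% into the stretch of the path in which the bonds change, the electronic energy at B3LYP-D3(BJ)/ma-def2-SVP (with p functions on hydrogen) in a conductor-like polarizable continuum model of acetonitrile stands at 21.3 kcal/mol above the complex of the two partners; S8-C7 is 2.67 Å long (bond order 0.15), C7-F5 is 1.79 Å long (0.54).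

Where does the transition state lie? The transition state lies at 56% of the stretch of the path in which the bonds change. The blind forecast that the transition state would be late holds: judged by how far the bond changes have come, the transition state is late.

How high is it? The calculation gives a barrier of 36.6 kcal/mol in electronic energy above the complex of the two partners at ωB97M-V/def2-TZVP//B3LYP-D3(BJ)/ma-def2-SVP (with p functions on hydrogen) in a conductor-like polarizable continuum model of acetonitrile. Beside it stands a barrier of 28.0 kcal/mol in electronic energy above the complex of the two partners at B3LYP-D3(BJ)/ma-def2-SVP (with p functions on hydrogen) in a conductor-like polarizable continuum model of acetonitrile. The blind forecast of 32.0 kcal/mol for the barrier in electronic energy above the complex of the two partners at B3LYP-D3(BJ)/ma-def2-SVP (with p functions on hydrogen) in a conductor-like polarizable continuum model of acetonitrile was 4.0 kcal/mol too high.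

Bond by bond, S8-C7 is half changed at 58% of the stretch of the path in which the bonds change, and C7-F5 is half changed at 38% of that stretch. On their sequence, the blind forecast that S8-C7 would change before C7-F5 along the path has the numbers leaning against it: they put C7-F5 ahead, though not by enough on every measure for a firm call. Then the shape: the forecast that the path would run in one stage holds: along the path the bonds change in one stage.

Now S8-C7 and C7-F5 once more: 95% into the stretch of the path in which the bonds change, the electronic energy at B3LYP-D3(BJ)/ma-def2-SVP (with p functions on hydrogen) in a conductor-like polarizable continuum model of acetonitrile stands at 19.7 kcal/mol above the complex of the two partners; S8-C7 is 2.01 Å long (bond order 0.83), C7-F5 is 2.51 Å long (0.05). At 95% of that stretch the path is not yet at its end: the energy there lies 12.2 kcal/mol above the minimum at the product end of the path. The calculation has a reaction energy of 7.5 kcal/mol in electronic energy between the minima at the two ends of the path at B3LYP-D3(BJ)/ma-def2-SVP (with p functions on hydrogen) in a conductor-like polarizable continuum model of acetonitrile.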